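`COc1cccc(CC[S@@H+:3][SiH2-:8])c1>>COc1cccc(CC[S:3][SiH3:8])c1` and `c1ccc(CCC[S@H+:3][SiH2-:8])cc1>>c1ccc(CCC[S:3][SiH3:8])cc1`.

The pair shown is made of two reactions of a single class: each time, from left to right as drawn, a shift of a hydrogen from sulfur to silicon in the Lewis adduct of a silylene with a single thiol molecule, the second half of the insertion into the S-H bond, computed in the gas phase.

Both reactions share the same three reacting atoms, a sulfur S3, a silicon Si8 and a hydrogen H3, and the same two bond changes. On the left-hand side of the 3-methoxyphenyl member and of the benzyl member stands an adduct with two formal charges: S3 is positive and has three neighbours, namely H3, Si8 and a carbon of the side chain, while Si8 is negative and carries two hydrogens besides S3. On the right-hand side of each stands a neutral molecule: S3 has two neighbours, the chain carbon and Si8, and Si8 carries three hydrogens, the former H3 among them. The Si8-H3 bond is new on the right-hand side, and the S3-H3 bond is lost; the two formal charges are gone as well. The one group that is changed lies further off from these atoms. S3 bears a chain of two methylene units on each side of both reactions, and the outer methylene carbon, two carbons away from S3, carries the 3-methoxyphenyl group in the 3-methoxyphenyl member and the benzyl group in the benzyl member.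

The four numbers rest on the structures optimised at B3LYP-D3(BJ)/def2-SVP; lower means further towards the negative; at 1.0 kcal/mol or less apart, two reaction energies are too close to call; only the level changes; the reaction energies stay electronic and in the gas phase; one definition serves both members: right-hand side less left-hand side, taken between the reactant and the product, each at its lowest located minimum.

At B3LYP/def2-SVP the 3-methoxyphenyl member shows a reaction energy of -41.7 kcal/mol, the benzyl member one of -43.3 kcal/mol, so that the benzyl member lies 1.6 kcal/mol lower.

For the reaction energy at B3LYP-D3(BJ)/def2-SVP the calculation returns -43.9 kcal/mol for the 3-methoxyphenyl member and -43.3 kcal/mol for the benzyl member; neither is named as the lower, since 0.6 kcal/mol is too close to call.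

On paper, the benzyl member's reaction forwards and the 3-methoxyphenyl member's backwards add up to an exchange, whose energy is the benzyl member's reaction energy less the 3-methoxyphenyl member's.

Putting B3LYP-D3(BJ)/def2-SVP in place of B3LYP/def2-SVP shifts the 3-methoxyphenyl member's reaction energy by -2.2 kcal/mol and the benzyl member's by 0.0 kcal/mol; the difference reads -1.6 kcal/mol at B3LYP/def2-SVP and +0.6 kcal/mol at B3LYP-D3(BJ)/def2-SVP and so changes by 2.2 kcal/mol.

Within the class (123 counted pairs from 117 reactions), a pair's difference changes by a median of 1.1 kcal/mol, against 0.8 kcal/mol for a reaction energy alone, both as sizes; in eight pairs out of ten the change is 2.2 kcal/mol or less; a lower member is named at B3LYP/def2-SVP in 53 pairs; at B3LYP-D3(BJ)/def2-SVP that member stays lower in 26, gives way in 5, and the call is too close in 22; this pair was itself counted for the class.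

For a pair of the class that was not counted, carry the difference at B3LYP/def2-SVP over unchanged; eight times out of ten the difference at B3LYP-D3(BJ)/def2-SVP lies within 2.2 kcal/mol of that; the ranking is kept in 26 of 53 ranked pairs; for a single reaction energy the median shift, 0.8 kcal/mol, is not above the 1.1 kcal/mol by which a difference changes; what is measured is the change of level, not the error of either level.

Carried over unchanged, this pair's difference would be off by 2.2 kcal/mol, within the 2.2 kcal/mol allowed; and a ranking is possible at B3LYP/def2-SVP (the benzyl member lower) but not at B3LYP-D3(BJ)/def2-SVP.

How often such an estimate holds was counted on some computed cases of the class; for further cases it may hold less often.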